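`O1c2cnc(cc2OCC1)C[NH:3][C@H:8]1[C@H:2]([CH2:1][C@@H:4]([CH2:5][CH2:6]1)[C:7](=O)Nc1c2c(ccc1)ccc(n2)C#N)[OH:9]`

The part that moves is the saturated carbon ring C4-C5-C6-C8-C2-C1 of this molecule: `O1c2cnc(cc2OCC1)C[NH:3][C@H:8]1[C@H:2]([CH2:1][C@@H:4]([CH2:5][CH2:6]1)[C:7](=O)Nc1c2c(ccc1)ccc(n2)C#N)[OH:9]`

Keep your eye on what hangs from that ring: C7 is the amide carbon on C4, N3 the amine nitrogen on C8, and O9 the hydroxyl oxygen on C2. The step is a cyclohexane ring passing out of its chair. Where do the energies and shapes come from? OrbMol v2 (a neural network potential) gave both energies and geometries.

Looking at the drawing alone, a forecaster judged the chair comfortable, with both large arms equatorial and only the small hydroxyl axial at little cost. The hydroxyl hydrogen seemed able to reach the neighbouring amine nitrogen in the gas phase, which gave the start some added stabilisation. The climb to the top was expected to cost about what it costs the plain ring, as eclipsing torsions built up on the way through a half-chair-like geometry. The forecaster added a little for keeping the O9-C2-C8-N3 contact while the torsion about C2-C8 flattened, and took a little back for the axial hydroxyl. In the boat-like form, the arms appeared able to sit pseudo-equatorial, and the hydrogen bond to N3 could survive a suitable twist. O9 and C7 lay on opposite faces, however, so the hydroxyl could not bridge to the amide carbonyl and rescue the boat. The forecaster therefore placed the end a little below the plain ring's value.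

Now, what did the calculation find at the start? The chair is the one in which C7 on C4 is equatorial, N3 on C8 is equatorial and O9 on C2 is axial. A chair with an axial group need not be the lower of the ring's two chairs. Where does the ring go from there? The ring begins as a chair and ends as a boat-like form. How does the pucker travel? The ring's puckering amplitude moves from 0.61 Å through 0.59 Å at the top to 0.72 Å.

The potential imitates ωB97M-V/def2-TZVPD. So what does the journey cost you? Values are gas-phase electronic energy, measured from the first minimum. The ring leaves the chair over a 7.4 kcal/mol barrier. A single initial conformer lies behind the barrier. For the barrier the guess stood at 10.5 kcal/mol, 3.1 kcal/mol too high.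

And the end of the step? The end lies 4.4 kcal/mol above the start. The boat-like form sits behind 3.0 kcal/mol for the reverse step. For end minus start the forecast was 5.3 kcal/mol, 0.9 kcal/mol too high. Where does that leave the ring? This is the first leg of a ring inversion; the way on to the other chair was not computed.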